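Student: What does this step do to its atoms, and what can it tell me about a further step of the same sort?

Tutor: Start with what is drawn in `[CH2:5]=[O+:7][O-:8].CC(C)C[CH:6]=[CH2:2]>>CC(C)C[C@@H:6]1[CH2:5][O:7][O:8][CH2:2]1`: an isobutyl group and one hydrogen sit on C6, and its neighbour C2 is a methylene end. The step drawn here, read from left to right, is a 1,3-dipolar cycloaddition of a carbonyl oxide to an alkene. On the left stand two molecules. One, `[CH2:5]=[O+:7][O-:8]`, is the carbonyl oxide: C5 is a methylene carbon doubly bonded to O7, which carries a formal positive charge, and O7 is singly bonded to O8, which carries a formal negative charge. The other, `[CH2:2]=[CH:6]CC(C)C`, is the alkene, with its double bond between C6 and C2. On the right stands one neutral molecule, `CC(C)C[CH:6]1[CH2:5][O:7][O:8][CH2:2]1`, a saturated ring of five atoms, three of them carbon and two of them adjacent oxygens. New on the product side are C5-C6 and O8-C2. C5-O7 drops to a single bond, and C6-C2 drops to a single bond. C6 carries a stereo mark in the drawn step, but it is not a stereocentre, since its ring arms differ only in their labels.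

Reaction energies are differences between the separate, relaxed molecules of the two sides; the geometries come from B3LYP-D3(BJ)/def2-SVP and stay the same at both levels; all energies are electronic energies in the gas phase. This step's reaction energy reads -66.5 kcal/mol at B3LYP-D3(BJ)/def2-SVP and -69.8 kcal/mol at ωB97M-V/def2-TZVP; that is a shift of -3.3 kcal/mol. For this class (241 counted steps), the shift has a median of -4.2 kcal/mol, eight of ten from -5.1 kcal/mol to -3.0 kcal/mol; this step is among those counted and lies inside that span. For a further step of this class, take 4.2 kcal/mol off the value at B3LYP-D3(BJ)/def2-SVP, and the result estimates its reaction energy at ωB97M-V/def2-TZVP, usually to within 1.2 kcal/mol (how far the span above reaches from its median); the margin is on the shift between the two levels alone, not on how accurate either level is. On this step: -66.5 kcal/mol less 4.2 kcal/mol gives -70.7 kcal/mol; the calculation at ωB97M-V/def2-TZVP has -69.8 kcal/mol; the difference, 0.9 kcal/mol, is inside the margin.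

How often such an estimate holds was counted on some computed cases of the class; for further cases it may hold less often.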